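`[CH:4]#[N+:9][S-:3].CS[CH:2]=[CH2:1]>>CS[C@H:2]1[CH:4]=[N:9][S:3][CH2:1]1`

`Fc1c(F)c(F)c([C:4]#[N+:9][S-:3])c(F)c1F.CS[CH:2]=[CH2:1]>>CS[C@@H:2]1[C:4](c2c(F)c(F)c(F)c(F)c2F)=[N:9][S:3][CH2:1]1`

One class holds both reactions shown: taken from left to right as drawn, either one is a 1,3-dipolar cycloaddition of a nitrile sulfide to an alkene.

Swap the hydrogen on C4 of the hydrogen member for a pentafluorophenyl ring and you have the pentafluorophenyl member; that is the one change between the two drawings, apart from the configuration drawn at C2 of the product, which is arbitrary, as each reaction gives both enantiomers. On the left-hand side of each reaction stand two molecules. One is the nitrile sulfide, a chain of C4, N9 and S3 with a triple bond C4-N9, a formal plus charge on N9 and a formal minus charge on S3. The other is an alkene with a methylene end, C1, and a C2 that carries a methylthio group. The right-hand side of each reaction is one molecule, a five-membered ring with one sulfur and one nitrogen in it. The ring runs C2, C4, N9, S3, C1. In both reactions two bonds are new: C4-C2 forms and S3-C1 forms. C2-C1 drops to a single bond, and C4-N9 is drawn as a double bond where the left-hand side has a triple bond. No bond is lost outright, and the formal charges are gone. The changed group sits directly on C4, an atom whose bonds change: on the left it is attached to the end carbon of the nitrile sulfide, on the right to the ring carbon between C2 and N9. The five fluorines lie on that group's own ring, further off from the bonds that change.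

A reaction energy is, for both members, the difference between the separate, relaxed molecules of the two sides, left-hand side subtracted from right-hand side; the reaction energies compared are electronic ones, for the gas phase; lower means further towards the negative; at 1.0 kcal/mol or less apart, two reaction energies are too close to call; the structures of reactants and products were optimised once, at B3LYP-D3(BJ)/def2-SVP, and both levels use them.

At B3LYP-D3(BJ)/def2-SVP the reaction energy of the hydrogen member is -46.0 kcal/mol and that of the pentafluorophenyl member -45.3 kcal/mol; the two differ by 0.7 kcal/mol: too close to call.

The hydrogen member's reaction energy at ωB97M-V/def2-TZVP amounts to -52.3 kcal/mol, the pentafluorophenyl member's to -53.7 kcal/mol; the pentafluorophenyl member's reaction energy is the lower of the two, by 1.4 kcal/mol.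

The difference, the pentafluorophenyl member's reaction energy less the hydrogen member's, is itself a reaction energy: that of a formal exchange, the pentafluorophenyl member's reaction run forwards and the hydrogen member's run backwards.

From B3LYP-D3(BJ)/def2-SVP to ωB97M-V/def2-TZVP, -6.3 kcal/mol is the shift of the hydrogen member's reaction energy and -8.4 kcal/mol that of the pentafluorophenyl member's; the difference between the two changes by 2.1 kcal/mol, from +0.7 kcal/mol to -1.4 kcal/mol.

From 621 reactions of this class 1,131 pairs were formed and counted: signs aside, the median is 7.4 kcal/mol for a reaction energy's shift and 0.5 kcal/mol for a difference's change, and 1.1 kcal/mol bounds the change in eight pairs out of ten; ranking is possible at B3LYP-D3(BJ)/def2-SVP for 879 pairs: at ωB97M-V/def2-TZVP the ranking comes out the same in 798, opposite in none, too close to call in 81; this pair was itself counted.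

In the case of one more pair from this class, no correction is applied: the difference at B3LYP-D3(BJ)/def2-SVP is taken over at ωB97M-V/def2-TZVP, and eight times out of ten that misses by 1.1 kcal/mol or less; the ranking is kept in 798 of 879 ranked pairs; one reaction energy alone shifts by 7.4 kcal/mol in the median, at least double the 0.5 kcal/mol of a difference; the accuracy of either level is not what these counts test.

This pair's own difference changes by 2.1 kcal/mol between the two settings, outside the rule's 1.1 kcal/mol; the call is too close at B3LYP-D3(BJ)/def2-SVP; at ωB97M-V/def2-TZVP the lower reaction energy belongs to the pentafluorophenyl member.

How often such an estimate holds was counted on some computed cases of the class; for further cases it may hold less often.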